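Look with me at the forecaster's first thought on seeing the structures: where are the reactive ends in `[CH:8]#[N+:9][CH2-:1].CCC(=O)[C:7](C)=[CH2:5]>>CCC(=O)[C@:7]1(C)[CH2:1][N:9]=[CH:8][CH2:5]1`? The step drawn here, read from left to right, is a 1,3-dipolar cycloaddition of a nitrile ylide to an alkene. To keep the names straight, partner A is `[CH:8]#[N+:9][CH2-:1]`, which bears C1, C8 and N9, and partner B is `[CH2:5]=[C:7](C)C(=O)CC`, which bears C5 and C7. In partner A, C1 bears the formal negative charge and N9 the formal positive one. In partner B, C5 is the terminal methylene carbon. C7 is its partner in the double bond and also carries the methyl group and the acyl group. Two bonds form: C8-C5 and C1-C7. The product `CCC(=O)[C@@]1(C)CC=NC1` holds a five-membered ring.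

What did the forecaster make of those ends? The forecaster reasoned that C1 would be strongly nucleophilic and that C8 would be the electrophilic end, which is probably mistaken, as the more nucleophilic end of a simple nitrile ylide is usually the nitrile carbon, here C8. Now you try the pairing. Following its own premise, the forecaster judged that C1 would go more naturally to C5. To the forecaster the drawn orientation was therefore the less favourable one. It reasoned that orbital overlap should be better matched at the C8-C5 end.

So how long should the two forming bonds be at the saddle point? The forecaster expected C8-C5 to be the shorter of the two, and it expected C1-C7 to trail.

How high should the barrier be? The forecaster reasoned that a nitrile ylide should be a reactive dipole with a low intrinsic barrier. It argued that the orientation it took to be mismatched would add to that barrier. It also argued that bonding at C7 would add to it.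

And where on the path should the saddle point lie? The forecaster reasoned that two new bonds formed at the expense of a pi bond and a dipole should make the step exothermic. It concluded that the transition state should come early with both forming bonds still long.

Now open the calculation. Along the path the bonds change in one stage. The transition state, with the ketone carbonyl group s-trans to the reacting double bond, has a single imaginary frequency of 344i cm-1, and C8-C5 makes up 69% of the stretching of the two forming bonds in the imaginary mode.

Start with the geometry. The optimised saddle point has a C8-C5 distance of 2.31 Å at the transition state. The forecast of 2.18 Å for C8-C5 was 0.13 Å too short, which counts as a hit. The other forming bond stands at a C1-C7 distance of 2.64 Å. The forecast of 2.48 Å for C1-C7 was 0.16 Å too short. For comparison, the path ends with a C8-C5 distance of 1.51 Å at the product end of the path and a C1-C7 distance of 1.58 Å.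

What about the energy? Energies are given in electronic energy at ωB97M-V/def2-TZVP//B3LYP-D3(BJ)/def2-SVP in the gas phase and a barrier is counted from the separated molecules, unless something else is named. In the calculation the climb comes out as a 2.9 kcal/mol barrier at ωB97M-V/def2-TZVP//B3LYP-D3(BJ)/def2-SVP in the gas phase, in electronic energy, above the separated molecules. The blind forecast of 11.5 kcal/mol for the barrier in electronic energy above the separated molecules at ωB97M-V/def2-TZVP//B3LYP-D3(BJ)/def2-SVP in the gas phase was 8.6 kcal/mol too high. Over the top, the step ends at a reaction energy of -74.1 kcal/mol at ωB97M-V/def2-TZVP//B3LYP-D3(BJ)/def2-SVP in the gas phase, in electronic energy, between the separate, relaxed molecules of the two sides.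

What does it cost to bend the two molecules into their saddle-point shapes? The electronic distortion energy of partner B at B3LYP-D3(BJ)/def2-SVP in the gas phase, 4.1 kcal/mol, is smaller than that of partner A, 8.7 kcal/mol. Against that cost stands an electronic interaction energy of -13.3 kcal/mol between the two distorted partners at the transition state at B3LYP-D3(BJ)/def2-SVP in the gas phase.

Which pair of frontier orbitals lies closer? The gap from the HOMO of partner B to the LUMO of partner A at B3LYP-D3(BJ)/def2-SVP, 6.4 eV, is larger than the gap from the HOMO of partner A to the LUMO of partner B at B3LYP-D3(BJ)/def2-SVP, 4.2 eV.

Now the bonds themselves, and the electrons. The bond orders are of Wiberg's kind, in the IAO basis and the charges are IAO charges, at B3LYP-D3(BJ)/def2-SVP. Which way does charge go? Partner A has given up 0.17 e of charge at the transition state, and partner B has taken up 0.17 e of charge at the transition state.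

How far have the bonds come? The forming pair shows a bond order of 0.29 for C8-C5 at the transition state and a bond order of 0.16 for C1-C7. In the same structure you read a bond order of 1.59 for C5-C7 and a bond order of 1.50 for N9-C1. Measured along the way to the product, C8-C5 has covered 28% of the way to its product bond order, and C1-C7 has covered 17% of the way to its product bond order. On average the two forming bonds stand at 22% of their change in bond order. The blind forecast that the transition state would be early holds: the saddle point is early.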